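Bonds to track in `CS[C:2]([O:6][CH2:5][CH2:7]C)=[S:8]>>C[CH:7]=[CH2:5].CS[C:2](=[O:6])[SH:8]`: H7-S8 forms, H7-C7 breaks, C5-O6 breaks. As drawn, from left to right, this step is a Chugaev elimination. Left side, one molecule, `C[CH2:7][CH2:5][O:6][C:2](=[S:8])SC`: a propyl group sits on O6, joined through its methylene carbon C5. Next along the chain is C7, a methylene carrying H7 and the terminal methyl. O6 is bonded to C2, the thiocarbonyl carbon, which has its double bond to S8 and a methylthio group as third substituent. Right side, two molecules. `[CH2:5]=[CH:7]C` is propene: C7-C5 rises to a double bond, C5 is a terminal methylene there, and C7 carries the methyl. `CS[C:2](=[O:6])[SH:8]` has C2 as a carbonyl carbon: O6-C2 rises to a double bond, C2-S8 drops to a single bond, and S8 bears the former H7 as a thiol group, with the methylthio group as the other substituent on C2. A reaction energy is the difference between the separate, relaxed molecules of the two sides; the two levels differ in how the energy is computed, not in the structures: the geometries are those of B3LYP-D3(BJ)/def2-SVP; all energies are electronic energies in the gas phase. From M06-2X/def2-TZVP to ωB97M-V/def2-TZVP this step's reaction energy goes from 13.4 kcal/mol to 11.8 kcal/mol: the reaction energy shifts by -1.6 kcal/mol. Over 148 counted steps of this class, the median shift is -0.8 kcal/mol and eight of ten fall between -1.5 kcal/mol and -0.3 kcal/mol; this step, one of those counted, lies under that span. For a further step in this class, its reaction energy at M06-2X/def2-TZVP less 0.8 kcal/mol stands for the one at ωB97M-V/def2-TZVP; 0.7 kcal/mol is the margin, that span's farthest reach from its median; such a margin covers the move from one level to the other and says nothing of the error left at the second. On this step: 13.4 kcal/mol less 0.8 kcal/mol gives 12.6 kcal/mol; the calculation at ωB97M-V/def2-TZVP has 11.8 kcal/mol; the difference, 0.8 kcal/mol, is outside the margin.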